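How high is the barrier for this nickel step? Turn to the drawing: `[Ni:5]([C@@H:4]([CH2:1]c1ccc(cc1Cl)N1NC(/C(=C\c2ccc(cc2)O)C1=O)=O)C(=O)OC)([Cl:6])<-[C:3]1N(C)C(=C(C)N1C)C>>[NiH:5]<-1(<-[CH:4](C(OC)=O)=[CH:1]1c1ccc(cc1Cl)N1NC(=O)/C(=C\c2ccc(cc2)O)C1=O)([Cl:6])<-[C:3]1N(C(C)=C(C)N1C)C`

In kind, the step is a beta-hydride elimination at nickel. At the start Ni5 carries a tetramethyl imidazolylidene carbene and chloride. Behind coordinates and energies stands a neural network potential named OrbMol v2. The carbon C4 bears a methyl ester and is bonded to C1, which carries a chlorophenyl ring. That ring also holds a pyrazolidinedione unit through nitrogen, and the unit bears a hydroxybenzylidene group. As drawn, Ni5-H1 forms, and C1-H1 breaks; C1 joins Ni5 as part of the bound alkene. The drawing leaves it out, but at the start H1 and C1 are already held by Ni5, an agostic contact. At the start C4 stands across Ni5 from C3, at the end the former H1 from Cl6, and no rearranged form was examined. The bound alkene ends with its two groups on opposite sides of the double bond. The complex was taken as a singlet throughout.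

The forecaster saw the structures, the type of step, the method and a remark on the start, and no number. The forecaster took the start for a nickel alkyl whose open site was already filled by the contact from C1-H1, so that rotating the chain and vacating a site had been paid for and only a short slide of H1 from C1 onto Ni5 remained. It still looked for a real climb, because C4, bearing the ester, held firmly to nickel and left the metal less electron-rich. The strongly donating carbene across from C4 seemed to loosen that bond somewhat, and the chloride left room for the hydride. The forecaster reasoned that the weak benzylic bond and an alkene conjugated with both ring and ester spoke for elimination, and it judged that electron-poor alkene a good acceptor of back-donation from nickel. Even so, the forecaster judged that trading a carbon-hydrogen bond and a stabilised nickel-alkyl bond for a nickel hydride and a side-on alkene cost a little at nickel, whose bonds are weaker than those of its heavier relatives, and it placed the saddle point only a little above the product. It pictured H1 at the saddle as almost fully on the metal, with Ni5-H1 only slightly longer than in the finished hydride.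

Start with the bonds around the travelling hydrogen. Ni5-H1 is 1.61 Å in the reactant form, 1.44 Å at the saddle point and 1.44 Å in the product form. On Ni5-H1 at the saddle point the forecaster named 1.48 Å, which is 0.04 Å too long. In the reactant form C1-H1 reads 1.21 Å, and Ni5-C1 is 2.10 Å in the reactant form. Ni5-C4 is 1.92 Å in the reactant form and 2.02 Å at the saddle point, and at the transition state C4-C1 measures 1.40 Å; it is 1.48 Å in the reactant form and 1.37 Å in the product form. Ni5-Cl6 is 2.16 Å in the reactant form, 2.21 Å in the transition structure and 2.25 Å in the product form. Ni5-C3 moves from 1.93 Å in the reactant form to 1.89 Å at the transition state and to 1.87 Å in the product form. No length is given for C1-H1 at the saddle, where the method is less certain.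

Now the energies. OrbMol v2 approximates ωB97M-V/def2-TZVPD, and a small network taught at this level on similar steps corrected the electronic energies. Electronic energies contain no zero-point energy, and a hydrogen moves in this step. Barriers count from the starting minimum, in gas-phase electronic energy. The answer to the opening question is an activation barrier of 6.0 kcal/mol. The barrier comes from a single initial conformer. The forecast of 8.0 kcal/mol for the barrier was 2.0 kcal/mol too high. Counted from the start, the final form is 4.7 kcal/mol higher. On end minus start the forecaster said 4.0 kcal/mol, which is 0.7 kcal/mol too low. One barrier of the step, forward or back, lies near the method's error. The reverse barrier stays below one kcal/mol once zero-point energy is added.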